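Here is today's step, and I want you to read it with me from the structures: `c1c(Cl)c(ccc1)CNC1Nc2c(S(N=1)(=O)=O)cc(Cl)c[c:1]2[O-:3].[CH2:5](C=C)[Br:9]>>c1c(Cl)cc2S(N=C(Nc2[c:1]1[O:3][CH2:5]C=C)NCc1ccccc1Cl)(=O)=O.[Br-:9]`.

On seeing these structures, the forecaster pictured O3 attacking C5 from the back with bromide leaving. The change drawn is a halide displacement at carbon by an aryloxide.

Now read the drawing for yourself. In the substrate the formal negative charge stands on O3, and O3 is bonded to C1 of the benzene ring. In the allyl bromide C5 carries Br9 and a vinyl group. O3-C5 forms and C5-Br9 breaks.

So what barrier should you look for? The forecaster judged O3 a weakened nucleophile. Its charge should spread into the ring, and that charge should be pulled further by the sulfonyl-bearing fused ring and the ring chlorine. The forecaster argued that contacts between the bound partners would have to be paid back. On the other side, the forecaster thought the allylic carbon a very good electrophilic centre. The neighbouring vinyl group should lower the barrier, and bromide should be an excellent leaving group. The forecaster concluded that a delocalised aryloxide would need more than a simple alkoxide.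

And what should the transition state look like? The forecaster expected the carbon-bromine bond to be clearly stretched. It reasoned that a weak nucleophile would need substantial departure of bromide before binding. The oxygen-carbon bond should stay long beside a normal ether bond.

Let us turn to the calculation. The origin of the energies and geometries is a neural network potential, OrbMol v2. Gas-phase electronic energy is meant, counted from the complex of both partners, unless said otherwise.

How high is the climb, then? The calculation arrives at a 16.9 kcal/mol barrier. The blind guess of 15.0 kcal/mol for the barrier proved 1.9 kcal/mol too low. One initial conformer lies behind the barrier.

Now look at the bonds themselves. GFN2-xTB supplied the Wiberg bond orders and the charges. The transition state carries an O3-C5 bond order of 0.34 at the saddle point and a C5-Br9 bond order of 0.40. Beside those two stands a C1-O3 bond order of 1.27.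

Which way has charge gone? The substrate has given up charge at the transition state, and the allyl bromide has taken up charge at the saddle point.

What about the distances? For the breaking bond, you read C5-Br9 at 1.97 Å at the reactant end and C5-Br9 at 2.57 Å in the transition structure. The forecast of 2.38 Å for C5-Br9 turned out 0.19 Å too short.

The forming bond has O3-C5 at 1.44 Å at the end of the path and O3-C5 at 1.99 Å at the transition state. The forecast of 2.00 Å for O3-C5 turned out 0.01 Å too long. The potential was fitted to ωB97M-V/def2-TZVPD.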